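The bonds to make and break carry their atom labels in the drawn reaction, `[CH:2]#[N+:3][S-:8].COC(=O)[C:7]#[C:5]c1ccccc1>>COC(=O)[c:7]1[s:8][n:3][cH:2][c:5]1-c1ccccc1`. The step drawn here, read from left to right, is a 1,3-dipolar cycloaddition of a nitrile sulfide to an alkyne.

Two bonds have to be made: C2-C5 and S8-C7. The bonds C2-N3 and C5-C7 stay in place, each a triple bond in its starting molecule and a ring bond in the product. Those four bonds are the whole job.

The nitrile sulfide is the bare parent, a chain of three heavy atoms. C2 carries one hydrogen and is triply bonded to N3, and N3 is singly bonded to S8. As drawn, N3 has the formal plus charge and S8 the formal minus charge. The two ends of that chain, C2 and S8, are the atoms that take on new partners, while N3 in the middle takes on none.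

The alkyne has two different ends. C7 carries the methyl ester group, joined through its carbonyl carbon, and C5 carries the phenyl group. The ester and the phenyl ring have no bond on the list of changes.

The pairing as drawn joins C2, the end with the hydrogen, to C5, the carbon with the phenyl group. It joins S8 to C7, the carbon with the ester group.

New in the product is a five-membered ring made of C7, S8, N3, C2 and C5, with sulfur and nitrogen still bonded to each other. C7 now bears sulfur and the ester group, C5 bears C2 and the phenyl group, and C2 keeps its hydrogen.

The geometries come from B3LYP-D3(BJ)/def2-SVP; the barriers, electronic energies in the gas phase, count from the separated molecules. +3.2 kcal/mol: by so much this step's barrier moves from B3LYP-D3(BJ)/def2-SVP, 6.9 kcal/mol, to ωB97M-V/def2-TZVP, 10.1 kcal/mol. Over 298 steps of the class, computed alike, that change has a median of +3.9 kcal/mol; its middle eight tenths run from +3.2 kcal/mol to +5.3 kcal/mol: this step lies at the lower edge of that span. For a next step of this class computed alike: add the class's median to the barrier at B3LYP-D3(BJ)/def2-SVP and allow for 1.4 kcal/mol: so near the sum came to the barrier at ωB97M-V/def2-TZVP in eight of ten or more of these steps. Tried on this step: 10.8 kcal/mol expected, 10.1 kcal/mol found at ωB97M-V/def2-TZVP: off by 0.7 kcal/mol, inside the allowance.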